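How high is the barrier for `CC(C)[C:4](C)=[C:1]=O.FC(F)(F)[CH:2]=[O:6]>>CC(C)[C@:4]1(C)[C:1](=O)[O:6][C@@H:2]1C(F)(F)F`, and how far does that barrier differ from one setting of the calculation to the next?

Let's start with the bonds. Two have to be made: C4-C2 and C1-O6. None has to break outright. C4-C1 drops to a single bond, and C2-O6 drops to a single bond.

Now read the partners. `C[C:4](=[C:1]=O)C(C)C` is a ketene: C4 is doubly bonded to C1, and C1 is doubly bonded to an oxygen that carries no label, so C1 has two double bonds and no other substituent. C4 also bears a methyl group and an isopropyl group. The other partner, `[O:6]=[CH:2]C(F)(F)F`, is an aldehyde: C2 is doubly bonded to O6 and also bears one hydrogen and a trifluoromethyl group.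

Next, follow each atom into the product, `CC(C)[C@:4]1(C)[C:1](=O)[O:6][C@@H:2]1C(F)(F)F`. C4 keeps its methyl group, its isopropyl group and its link to C1, and it takes on C2 as a fourth neighbour. C2 keeps its hydrogen, its trifluoromethyl group and its link to O6, and it takes on C4. O6 now stands between C2 and C1. C1 remains a carbonyl carbon: the unlabelled oxygen is still doubly bonded to it, and its other neighbours are C4 and O6. The trifluoromethyl group on C2 and the methyl and isopropyl groups on C4 take part in none of the bond changes.

Walk the new connections: C4 to C1, C1 to O6, O6 to C2, C2 to C4, and the path is closed. The product as drawn therefore holds a four-membered ring of three carbons and one oxygen, with a carbonyl group in it: a ring ester. C4 and C2 each carry four different groups in the product, and the drawing fixes the configuration at both. All four bond changes belong to the same step, and its saddle point is the structure your question is about.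

Energies are electronic, at B3LYP-D3(BJ)/def2-SVP; the barrier is counted from the complex of the two partners; each number in a solvent rests on single points at the gas-phase geometries and is set against the gas phase; 0.5 kcal/mol or less counts as about the same. For this ring closure the calculation finds a barrier of 26.6 kcal/mol in the gas phase. With the conductor-like model, acetonitrile lowers the barrier by 3.7 kcal/mol; toluene lowers it by 1.9 kcal/mol. With SMD, acetonitrile lowers the barrier by 3.5 kcal/mol; toluene lowers it by 1.7 kcal/mol. The conductor-like model and SMD lie within 0.5 kcal/mol of each other in the barrier, for each solvent. Charges are IAO charges. The labelled atoms are the ketene carbons C4 and C1 and the aldehyde atoms C2 and O6; at them C4-C2 and C1-O6 form, while C4-C1 and C2-O6 drop to single bonds. The labelled atoms bear 0.22 e more charge, whatever its sign, at the transition state than at the reactant end of the path. Take 100 steps computed alike whose labelled atoms bear over 0.10 e more charge, signs aside, at the transition state: acetonitrile in the conductor-like model lowers the barrier in 64 of them, leaves it about the same in 20 and raises it in 16; this step is among the 64 with the lower barrier; in SMD acetonitrile lowers this step's barrier.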